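Step to keep straight, as drawn: `C=C/[CH:9]=[C:3](c1ccc(Cl)cc1)\[CH:1]=[CH:8]/[CH3:2]>>C=C[CH2:9]/[C:3](c1ccc(Cl)cc1)=[CH:1]\[CH:8]=[CH2:2]`. C3 carries the chlorophenyl ring, C9 next to it carries a vinyl group, and C2 is a methyl carbon bonded to C8. C1 has only C3 and C8 as carbon neighbours, and C8 has only C1 and C2. So C2, C8, C1, C3 and C9 make a five-carbon chain, with the transferring hydrogen H2 on C2 at one end and the vinyl-bearing C9 at the other.

Reading the two sides against each other: the H2-C9 bond forms and H2-C2 breaks. C2-C8 rises to a double bond, and so does C1-C3. C8-C1 drops to a single bond, and so does C3-C9. In the product, C2 is a terminal methylene, and C9 is a saturated carbon between the vinyl group and C3. As drawn, from left to right, this step is a [1,5]-sigmatropic hydrogen shift.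

The saddle point and the minima on both sides were optimised at B3LYP-D3(BJ)/def2-SVP. Every other level in these notes is a single point on those geometries. Open questions: how high is the barrier at the optimisation level, what does each single-point level give, and how far does each lie from the optimisation level?

Energies are given in electronic energy at B3LYP-D3(BJ)/def2-SVP in the gas phase, unless something else is named, and a barrier is counted from the reactant at its lowest located minimum. For this saddle point, the optimisation level gives a barrier of 37.5 kcal/mol in electronic energy above the reactant at its lowest located minimum at B3LYP-D3(BJ)/def2-SVP in the gas phase. The single points start with a barrier of 40.4 kcal/mol in electronic energy above the reactant at its lowest located minimum at M06-2X/6-31G(d)//B3LYP-D3(BJ)/def2-SVP in the gas phase. With the basis set changed, the calculation arrives at a barrier of 40.7 kcal/mol in electronic energy above the reactant at its lowest located minimum at M06-2X/def2-TZVP//B3LYP-D3(BJ)/def2-SVP in the gas phase. The last single point brings a barrier of 39.0 kcal/mol in electronic energy above the reactant at its lowest located minimum at ωB97X-D/def2-SVP//B3LYP-D3(BJ)/def2-SVP in the gas phase.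

Now the two ends of the step, in the same sequence of levels. The optimisation level has a reaction energy in electronic energy between the separate, relaxed molecules of the two sides at B3LYP-D3(BJ)/def2-SVP in the gas phase that comes to 5.7 kcal/mol. Next on the list stands a reaction energy in electronic energy between the separate, relaxed molecules of the two sides at M06-2X/6-31G(d)//B3LYP-D3(BJ)/def2-SVP in the gas phase that comes to 5.8 kcal/mol. Then comes a reaction energy in electronic energy between the separate, relaxed molecules of the two sides at M06-2X/def2-TZVP//B3LYP-D3(BJ)/def2-SVP in the gas phase that comes to 4.9 kcal/mol. The list closes with a reaction energy in electronic energy between the separate, relaxed molecules of the two sides at ωB97X-D/def2-SVP//B3LYP-D3(BJ)/def2-SVP in the gas phase that comes to 5.0 kcal/mol.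

Last, the shifts against the optimisation level, again in that sequence. In electronic energy in the gas phase, the change from B3LYP-D3(BJ)/def2-SVP to M06-2X/6-31G(d)//B3LYP-D3(BJ)/def2-SVP raises the barrier, counted from the reactant at its lowest located minimum, by 3.0 kcal/mol. Likewise, in electronic energy in the gas phase, the change from B3LYP-D3(BJ)/def2-SVP to M06-2X/def2-TZVP//B3LYP-D3(BJ)/def2-SVP raises the barrier, counted from the reactant at its lowest located minimum, by 3.3 kcal/mol. And in electronic energy in the gas phase, the change from B3LYP-D3(BJ)/def2-SVP to ωB97X-D/def2-SVP//B3LYP-D3(BJ)/def2-SVP raises the barrier, counted from the reactant at its lowest located minimum, by 1.5 kcal/mol.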